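The ring of atoms in which the bonds change can be read from the reaction `Cl[C:5](=[CH2:2])[CH:4]=[O:8].C1C[CH:3]=[CH:7]O1>>Cl[C:5]1=[CH:4][O:8][C@@H:3]2CCO[C@@H:7]2[CH2:2]1`: at the saddle point the six reacting atoms C2, C5, C4, O8, C3 and C7 form it. As drawn, from left to right, this step is a hetero-Diels-Alder reaction of a heterodiene with an alkene. The heterodiene is `[CH2:2]=[C:5](Cl)[CH:4]=[O:8]`, an aldehyde on a three-carbon chain. Its four-atom run starts at a methylene end, C2, double-bonded to C5; C5 carries the chlorine and is joined by a single bond to the aldehyde carbon C4, which carries one hydrogen and is double-bonded to the oxygen O8. The alkene is `[CH:3]1=[CH:7]OCC1`, a five-membered ring with one oxygen atom and one double bond, between C7 and C3. C7 is bonded to the ring oxygen and C3 to a ring methylene group; each carries one hydrogen. Two bonds form: C2-C7 joins the methylene end to C7, and O8-C3 joins the aldehyde oxygen to C3. C5-C4 rises to a double bond, and C2-C5, C4-O8 and C7-C3 each drops to a single bond. The transition state is exo: the rest of the ring that holds C7 and C3 points away from C5 and C4. The product has a new six-membered ring with one oxygen atom, fused to the five-membered ring along C7-C3. Measured from the separated molecules, the two barriers share one level, B3LYP-D3(BJ)/def2-SVP, which also gave geometries and harmonic frequencies; each gas counts as ideal, 1 atm, 298.15 K; in this class two molecules meet at the saddle point. From electronic to Gibbs free energy a barrier adds three changes: zero-point energy, thermal enthalpy, and entropy times minus the temperature. The electronic barrier of this step, 17.0 kcal/mol, becomes 32.0 kcal/mol in free energy: the correction amounts to +15.0 kcal/mol. The entropy term alone comes to +14.2 kcal/mol: at the saddle point two molecules move as one unit, and free motion has turned into vibration. In the 153 steps counted for this class the median correction is +14.6 kcal/mol, four in five from +13.8 kcal/mol to +15.5 kcal/mol; this step's correction lies inside that range. With 14.6 kcal/mol added, the electronic barrier met the barrier in free energy within 0.9 kcal/mol in at least four of five counted steps; the same serves for a further step of the class. Here: 17.0 kcal/mol plus 14.6 kcal/mol makes 31.6 kcal/mol, against 32.0 kcal/mol computed: 0.4 kcal/mol apart, inside the margin.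

How often such an estimate holds was counted on some computed cases of the class; for further cases it may hold less often.

With the geometries unchanged, a better level, ωB97M-V/def2-TZVP, gives this step an electronic barrier of 24.2 kcal/mol.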